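`FC(F)(F)c1ccc([C@@H:4]2[CH2:2][CH:8]=[N:7]2)cc1`

The bonds to watch are C2-C4, C2-C8, N7-C4 and C8-N7, and all four stand in this reaction: `FC(F)(F)c1ccc([C@@H:4]2[CH2:2][CH:8]=[N:7]2)cc1>>FC(F)(F)c1ccc(/[CH:4]=[N:7]/[CH:8]=[CH2:2])cc1`. The step drawn here, read from left to right, is a four-electron ring opening of a 1-azetine.

The reactant, `FC(F)(F)c1ccc([C@@H:4]2[CH2:2][CH:8]=[N:7]2)cc1`, is built on a four-membered ring that runs C4, C2, C8, N7 and back to C4. Its one heteroatom is N7, which bears no hydrogen. N7 is joined to C8 by the double bond of the ring and to C4 by a single bond. C8 bears one hydrogen. C2 is a methylene carbon with two hydrogens, held by single bonds to C4 and C8. C4 bears one hydrogen and a phenyl ring, and that phenyl ring carries a trifluoromethyl group para to C4. C4 is also the stereocentre of the reactant as drawn.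

The step links no atoms that were apart: each of the four changes falls on a bond of the ring. C2-C4 breaks, and this opens the ring. C2-C8 rises to a double bond. N7-C4 rises to a double bond. C8-N7 drops to a single bond. No hydrogen changes place, and the trifluoromethyl-substituted phenyl ring stays on C4.

The product, `[CH2:2]=[CH:8]/[N:7]=[CH:4]/c1ccc(C(F)(F)F)cc1`, is an open chain with a double bond on each side of N7. C4 now bears its phenyl ring and hydrogen in a double bond to N7 and is no longer a stereocentre, and C2 is a methylene end. As drawn, the phenyl ring and C8 lie on opposite sides of the new double bond at N7.

B3LYP-D3(BJ)/def2-SVP, gas phase, for energies, geometries and harmonic frequencies alike; in this class one molecule passes through the saddle point, and both barriers count from the reactant at its lowest located minimum. Vibrations keep half a quantum each even at absolute zero: the zero-point energy; its change on the way to the saddle point goes into the barrier. The barrier goes from 26.4 kcal/mol in electronic energy to 24.9 kcal/mol with zero-point energy: by -1.5 kcal/mol. 329 reactions of the class are counted: their median correction is -1.8 kcal/mol, and four of five run from -2.1 kcal/mol to -1.5 kcal/mol. What to try on a further reaction of the class: take off 1.8 kcal/mol, allow a margin of 0.3 kcal/mol; at least four cases in five stayed inside that. Here: 26.4 kcal/mol less 1.8 kcal/mol leaves 24.6 kcal/mol, against 24.9 kcal/mol computed: 0.3 kcal/mol apart, inside the margin.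

How often such an estimate holds was counted on some computed cases of the class; for further cases it may hold less often.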